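Which bonds have to be made and broken, and between which labelled atoms, in `CC(C)(C)[C@:3]1(C)[CH:8]=[CH:9][O:7]1>>CC(C)(C)/[C:3](C)=[CH:8]/[CH:9]=[O:7]`?

As drawn, from left to right, this step is a four-electron ring opening of a 2H-oxete.

O7-C3 breaks, and it is the one bond that is lost outright. No bond forms between atoms that stand apart in the reactant. The other changes are changes of order: O7-C9 rises to a double bond, C8-C3 rises to a double bond, and C9-C8 drops to a single bond.

What is the reactant? It is a four-membered ring of C3, C8, C9 and O7. C8 and C9 share the double bond of the ring, and O7 links C9 to C3.

What sits at these atoms? C3 is the saturated carbon of the ring. It bears a methyl group and a tert-butyl group, and with O7 and C8 as its ring neighbours it is a stereocentre, drawn as one enantiomer. C8 and C9 each carry one hydrogen, and O7 carries no substituent.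

Does any group change its place? Each hydrogen stays on its carbon, and the methyl and tert-butyl groups stay on C3.

What is new in the product? The ring has opened to a chain that ends in an aldehyde group, with O7 as its oxygen and C9 as its carbon. C3 is a stereocentre no longer: it now bears its two groups on a carbon-carbon double bond to C8. That double bond has a drawn geometry, with C9 on the side of the methyl group and across from the tert-butyl group.

Geometries from B3LYP-D3(BJ)/def2-SVP; on them electronic energies in the gas phase, barriers from the reactant at its lowest located minimum.

This step's barrier is 24.3 kcal/mol at B3LYP/def2-SVP and 23.9 kcal/mol at B3LYP-D3(BJ)/def2-SVP: it moves by -0.4 kcal/mol.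

Eight of ten of the 206 steps of its class computed alike show a move between -0.9 kcal/mol and 0.0 kcal/mol, with a median of -0.5 kcal/mol: this step lies inside that span.

Between B3LYP/def2-SVP and B3LYP-D3(BJ)/def2-SVP the class's median move is small, -0.5 kcal/mol: on a next step of this class computed alike it is the allowance that counts: 0.5 kcal/mol around the barrier at B3LYP/def2-SVP with the median added, as in eight of ten or more of these steps.

On this step itself 24.3 kcal/mol with the median added gives 23.8 kcal/mol, 0.1 kcal/mol from the 23.9 kcal/mol at B3LYP-D3(BJ)/def2-SVP: within that allowance.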